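The dipole `C[N+:8](=[CH2:2])[CH2-:7]` carries a methyl group on N8, and its two ends, C2 and C7, are plain methylene carbons. As drawn, N8 bears the formal positive charge and C7 the formal negative charge, with a double bond between C2 and N8. The alkene `COC(=O)O[CH:9]=[C:5](C)C` has a methoxycarbonyloxy group and one hydrogen on C9, and two methyl groups on C5. C5 bears no hydrogen. Joining the two molecules gives `C[N+:8](=[CH2:2])[CH2-:7].COC(=O)O[CH:9]=[C:5](C)C>>COC(=O)O[C@@H:9]1[CH2:2][N:8](C)[CH2:7][C:5]1(C)C`. Two bonds form, C2-C9 and C7-C5. C9-C5 drops to a single bond, and C2-N8 drops to a single bond as well. The product `COC(=O)O[C@@H:9]1[CH2:2][N:8](C)[CH2:7][C:5]1(C)C` contains a ring of five atoms, closed through N8, C2, C9, C5 and C7. In that ring C9 keeps the methoxycarbonyloxy group, C5 keeps its two methyl groups and N8 keeps its methyl group.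

Both paths from these two molecules make the same two bonds and end in the same product. They go by two names, exo and endo, and the reference group for these names is the methoxycarbonyloxy group on C9.

The forecaster reasoned that the two methyl groups on C5 would not tell the two approaches apart. The forecaster reasoned that the methoxycarbonyloxy group would come near the methyl group on N8 on the endo path. The forecaster pictured that group heading into open space on the exo path. The forecaster expected that the exo path would have the lower barrier. The setting, unless another is named: electronic energy, ωB97M-V/def2-TZVP//B3LYP-D3(BJ)/def2-SVP, the gas phase, with a barrier measured from the separated molecules. The blind forecast that the exo path would have the lower barrier does not hold: the barrier in electronic energy above the separated molecules at ωB97M-V/def2-TZVP//B3LYP-D3(BJ)/def2-SVP in the gas phase on the endo path, 1.7 kcal/mol, and that on the exo path, 2.1 kcal/mol, are about the same.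

The geometries of the two saddle points come next. Charges are IAO charges and bond orders are Wiberg bond orders in the IAO basis, at B3LYP-D3(BJ)/def2-SVP. At both transition states the reacting atoms form a ring of five atoms. Following the exo path, the optimised structure has C2-C9 at 2.46 Å and C7-C5 at 2.46 Å at the exo transition state. At the exo transition state, C7-C5 and C2-C9 are about equally far along. Turning to the endo path, C2-C9 at the endo transition state, 2.41 Å, is shorter than C7-C5, 2.48 Å. C2-C9 and C7-C5 are about equally far along at the endo transition state. For the position of these saddle points along the reaction, the transition state is early in both paths.

The gap between the two paths is the next question. The barrier in electronic energy above the separated molecules at ωB97M-V/def2-TZVP//B3LYP-D3(BJ)/def2-SVP in the gas phase of the exo path and that of the endo path lie 0.4 kcal/mol apart, which counts as about the same. The endo path and the exo path lie too close to name a winner.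

The comparison of the two saddle points starts at one of the new bonds: C2-C9 at the exo transition state, 2.46 Å, is longer than that bond at the endo transition state, 2.41 Å. Beyond that bond, the two paths are about the same in the C7-C5 distance, the charge on C2, the charge on C7, the charge on C9 and the charge on C5, all at the transition state. At the product end of both paths, the reaction energy in electronic energy between the separate, relaxed molecules of the two sides at ωB97M-V/def2-TZVP//B3LYP-D3(BJ)/def2-SVP in the gas phase on the endo path, -74.1 kcal/mol, and that on the exo path, -74.1 kcal/mol, are about the same. A second pair of barriers stands beside these: the barrier in electronic energy above the separated molecules at B3LYP-D3(BJ)/def2-SVP in the gas phase on the endo path, -2.1 kcal/mol, and that on the exo path, -1.5 kcal/mol, are about the same.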